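The step as drawn is `CC(=O)Oc1ccc(/[N:1]=[CH:6]/[C:2](C)=[N+:3]=[N-:7])cc1>>CC(=O)Oc1ccc(-[n:1]2[cH:6][c:2](C)[n:3][n:7]2)cc1`. As drawn, from left to right, this step is a ring closure of an alpha-diazoimine to a 1,2,3-triazole. In the reactant, N1 carries a benzene ring, and the para position of that ring bears an acetate ester group, attached through its single-bonded oxygen. N1 is doubly bonded to C6, which carries one hydrogen. The next atom along the chain is C2, which bears a methyl group and the diazo unit. C2 is doubly bonded to N3, and N3 is doubly bonded to N7, with a formal positive charge on N3 and a formal negative charge on N7. N1 and N7 stand at the two ends of a chain of five atoms, the imine nitrogen at one end and the terminal diazo nitrogen at the other. One bond forms, N1-N7, and it joins these two ends. No atom leaves the molecule. In a Kekulé drawing of the product, N1-C6 and C2-N3 drop to single bonds and C6-C2 rises to a double bond. N3-N7 is a ring bond of the product, and N7 now has N1 and N3 as its two neighbours. N1 has three neighbours: the benzene ring, C6 and N7. The triazole is a five-membered ring of three nitrogen atoms and two carbon atoms, and the product carries no formal charge on any atom. The level is B3LYP-D3(BJ)/def2-SVP throughout, and the kind of energy is electronic; nothing was optimised in a solvent model: the gas-phase geometries are kept, and the energy in such a model is computed on them as they are; a barrier is counted from the minimum at the reactant end of the path. The barrier of this step is 6.7 kcal/mol in the gas phase, 7.5 kcal/mol in a conductor-like polarizable continuum model of acetonitrile, and the shift is +0.8 kcal/mol. Taking the 39 counted steps of the class together, the shift of the barrier has +0.8 kcal/mol as its median and +0.7 kcal/mol to +1.0 kcal/mol as the span of eight in ten; this step belongs to those counted and lies within that span. Turning to a further step of this class, the barrier in the conductor-like model of acetonitrile is estimated as the one in the gas phase plus 0.8 kcal/mol, in most cases within 0.2 kcal/mol, the farthest that the span runs from its median; such a margin leaves the continuum model's own error aside. Put to this step, the rule gives 6.7 kcal/mol plus 0.8 kcal/mol, or 7.5 kcal/mol: to the tenth the barrier computed in the conductor-like model of acetonitrile; without the 0.8 kcal/mol of the rule the gap is 0.8 kcal/mol.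

How often such an estimate holds was counted on some computed cases of the class; for further cases it may hold less often.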